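`[cH:8]1[cH:9][n:6][n:10][cH:3][n:5]1.CC(=O)O[CH:4]=[CH2:7]`

C3 sits between two ring nitrogens, C9 sits between a ring nitrogen and C8, and C4 carries an acetate oxygen: `[cH:8]1[cH:9][n:6][n:10][cH:3][n:5]1.CC(=O)O[CH:4]=[CH2:7]>>CC(=O)O[C@@H:4]1[C@H:9]2[CH:8]=[N:5][C@H:3]([N:10]=[N:6]2)[CH2:7]1`.

The step drawn here, read from left to right, is a Diels-Alder reaction of an azine with an alkene.

What are the two molecules on the left? One is a six-membered ring of three nitrogens, N5, N6 and N10, and three carbons, C3, C8 and C9, each carbon bearing one hydrogen. N6 and N10 are bonded to each other, and N5 links C3 to C8. The other is vinyl acetate, whose alkene joins C4, with its ester oxygen and one hydrogen, to C7, a methylene end.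

Which bonds are new on the product side? Two bonds form, C9-C4 and C3-C7, and none breaks. C9 and C3 stand opposite each other across the ring.

What becomes of the multiple bonds? C4-C7 drops to a single bond. In the ring, C9-N6, N10-C3, C8-C9 and C3-N5 each drop to a single bond, while N6-N10 and C8-N5 each rise to a double bond.

What is the molecule on the right? It is a bicycle with C9 and C3 as bridgeheads, joined by three bridges of two atoms each: C8 and N5, N6 and N10, C4 and C7.

The geometries come from B3LYP-D3(BJ)/def2-SVP and stay the same at both levels; reaction energies are differences between the separate, relaxed molecules of the two sides; the energies are electronic, in the gas phase.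

The reaction energy of this step is -15.5 kcal/mol at B3LYP-D3(BJ)/def2-SVP, -19.8 kcal/mol at ωB97M-V/def2-TZVP: a shift of -4.3 kcal/mol.

Within the class, over 586 counted steps, the shift has its median at -3.8 kcal/mol; -5.1 kcal/mol to -2.7 kcal/mol holds eight of ten; this step is among those counted and lies inside that span.

On a further step of the class, the reaction energy at ωB97M-V/def2-TZVP is estimated as the one at B3LYP-D3(BJ)/def2-SVP less 3.8 kcal/mol, with a margin of 1.3 kcal/mol (how far that span reaches from its median); what the margin covers is the shift's spread among the counted steps, not the error of either level.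

On this step: -15.5 kcal/mol less 3.8 kcal/mol gives -19.3 kcal/mol; the value computed at ωB97M-V/def2-TZVP is -19.8 kcal/mol, a gap of 0.5 kcal/mol, inside the margin.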